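I begin with what is drawn. One nitrone is `COC(=O)C[N+:5](=[CH2:4])[O-:2]`. The other is `C1CC1[N+:5](=[CH2:4])[O-:2]`. Both meet the same lactone, `O=C1OC[CH:7]=[CH:6]1`. C4 is the methylene end of the nitrone and O2 is its oxygen end, and both are bonded to N5. In the lactone, C6 stands next to the carbonyl and C7 stands next to the ring methylene. C4-C7 and O2-C6 form. C4-N5 drops to a single bond, and C7-C6 drops to a single bond as well. The new ring of the product has five atoms.

What is changed? Only the group on N5: (methoxycarbonyl)methyl in one member, cyclopropyl in the other. N5 gains no new bond, but it stands directly between C4 and O2. Both members take the endo path.

The forecaster reasoned that the lactone was the electron-poor partner. It argued that a more electron-rich nitrone should therefore meet a lower barrier. It thought the ester, one carbon from N5, would pull electron density out of the dipole. The forecaster thought the ester might also add a little repulsion toward the lactone carbonyl. It expected the cyclopropyl ring to act as a weak donor. The forecaster concluded that the cyclopropyl member would have the lower barrier, and it put a figure on the margin.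

The level is ωB97M-V/def2-TZVP//B3LYP-D3(BJ)/def2-SVP in the gas phase and the energies are given in electronic energy, unless something else is named; a barrier is counted from the separated molecules. Now the barriers: the blind forecast that the cyclopropyl member would have the lower barrier does not hold: the barrier in electronic energy above the separated molecules at ωB97M-V/def2-TZVP//B3LYP-D3(BJ)/def2-SVP in the gas phase for the cyclopropyl member, 12.7 kcal/mol, is higher than that for the (methoxycarbonyl)methyl member, 11.5 kcal/mol. The blind forecast of 1.5 kcal/mol for the gap by which the cyclopropyl member would lie below the other, both barriers taken in electronic energy above the separated molecules at ωB97M-V/def2-TZVP//B3LYP-D3(BJ)/def2-SVP in the gas phase, came out 2.7 kcal/mol too large. I fix the pair in one line: the barrier in electronic energy above the separated molecules at ωB97M-V/def2-TZVP//B3LYP-D3(BJ)/def2-SVP in the gas phase of the (methoxycarbonyl)methyl member lies 1.2 kcal/mol below that of the cyclopropyl member.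

I go to the transition states and ask about each end of the nitrone in turn. I begin with the carbon end. C4-C7 at the transition state of the (methoxycarbonyl)methyl member, 2.03 Å, is longer than that bond at the transition state of the cyclopropyl member, 1.99 Å. Then the oxygen end. O2-C6 at the transition state of the (methoxycarbonyl)methyl member, 2.21 Å, is shorter than that bond at the transition state of the cyclopropyl member, 2.26 Å.

I turn to how far the bonds have changed, and here the bond orders are of Wiberg's kind, in the IAO basis, at B3LYP-D3(BJ)/def2-SVP. The mean share of their change in bond order that the two forming bonds have made at the transition state of the cyclopropyl member, 39%, and that at the transition state of the (methoxycarbonyl)methyl member, 39%, are about the same. How evenly do the two new bonds change? The synchronicity at the transition state of the cyclopropyl member, 0.72, is smaller than that at the transition state of the (methoxycarbonyl)methyl member, 0.78. C4-C7 is further along than O2-C6 at the transition state of the cyclopropyl member. On the path as a whole, the transition state is early in both members.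

Where does the step end? The reaction energy in electronic energy between the separate, relaxed molecules of the two sides at ωB97M-V/def2-TZVP//B3LYP-D3(BJ)/def2-SVP in the gas phase for the cyclopropyl member, -30.3 kcal/mol, and that for the (methoxycarbonyl)methyl member, -30.6 kcal/mol, are about the same.

I end with the barriers once more. The barrier in electronic energy above the separated molecules at B3LYP-D3(BJ)/def2-SVP in the gas phase for the (methoxycarbonyl)methyl member, 3.4 kcal/mol, is lower than that for the cyclopropyl member, 5.5 kcal/mol.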